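A: Two bonds have to form in `FC(F)(F)/[CH:3]=[CH:1]/COC/[CH:9]=[CH:2]/[CH:5]=[CH2:6]>>FC(F)(F)[C@H:3]1[CH2:6][CH:5]=[CH:2][C@H:9]2COC[C@@H:1]21`: C6-C3 and C9-C1. No bond has to break. C6-C5, C2-C9 and C3-C1 each drop to a single bond, and C5-C2 rises to a double bond.

B: Walk me along the chain. Which atoms carry those double bonds?

A: The chain opens at the terminal carbon C6 and runs through C5 and C2 to C9, a diene with double bonds at C6-C5 and C2-C9. C9 carries a methylene group, then comes the ether oxygen, then a second methylene group, and that one is attached to C1. C1 is double-bonded to C3, and C3 bears the trifluoromethyl group. As drawn, C2-C9 and C3-C1 are both E.

B: So one molecule reacts with itself?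

A: Yes. The diene and the C3-C1 double bond belong to one chain, and the link between C9 and C1 is three atoms long: methylene, oxygen, methylene.

B: What rings does the product have?

A: Two, and they are fused. C3, C6, C5, C2, C9 and C1 make a six-membered carbon ring with its one double bond at C5-C2. C9, C1, the two methylene carbons and the oxygen make a five-membered ring, and both rings share the C9-C1 bond.

B: Where does the trifluoromethyl group end up?

A: On C3, a ring carbon bonded to C1 and C6. C3, C9 and C1 are stereocentres in the drawn product. The transition state of this step has the trans shape.

B: How high is the barrier to that product?

A: Energies are electronic, at B3LYP-D3(BJ)/def2-SVP; the barrier is counted from the minimum at the reactant end of the path; each number in a solvent rests on single points at the gas-phase geometries and is set against the gas phase; 0.5 kcal/mol or less counts as about the same. The calculation gives this step a barrier of 16.9 kcal/mol in the gas phase. In acetonitrile the conductor-like model lowers the barrier by 0.3 kcal/mol and SMD lowers it by 0.5 kcal/mol: both count as about the same as in the gas phase.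

B: In toluene the conductor-like model lowers the barrier by 0.2 kcal/mol and SMD lowers it by 0.2 kcal/mol: both count as about the same as in the gas phase.

A: Acetonitrile and toluene leave the barrier about where the other does, 0.1 kcal/mol apart, both in the conductor-like model.

B: By charge is meant the IAO charge.

A: The labelled atoms as drawn are the diene carbons C6, C5, C2 and C9 and the alkene carbons C3 and C1: at them C6-C3 and C9-C1 form, C5-C2 rises to a double bond, and C6-C5, C2-C9 and C3-C1 drop to single bonds. The labelled atoms bear about as much charge, whatever its sign, at the transition state as at the reactant end of the path. In every 100 steps computed alike whose labelled atoms bear about as much charge, signs aside, at the transition state, acetonitrile in the conductor-like model lowers the barrier in 51, raises it in 16 and leaves it about the same in 33: this step belongs to the 33 with about the same barrier; in SMD acetonitrile leaves this step's barrier about the same.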